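`C[C:8](=[O:5])[C@@:6](C)(O)[O:1]N`

Let us start with the bonds. C8-O1 forms, C6-O5 forms, C6-O1 breaks, and C8-O5 drops to a single bond. We draw the reactant with its labels, `C[C:8](=[O:5])[C@@:6](C)(O)[O:1]N`, and read it slowly. C8 is the carbonyl carbon, doubly bonded to O5 and bearing a methyl group. Its neighbour C6 carries a methyl group, a hydroxyl group and O1, and O1 in turn holds the amino group. In the product, `C[C@@:8]1([O:1]N)[O:5][C@@:6]1(C)O`, the aminooxy group stands on C8, and O5 bridges C8 and C6, so a three-membered ring of two carbons and one oxygen has closed. The aminooxy group moves from one carbon to the adjacent one while the carbonyl oxygen reaches across in the opposite sense. At the saddle point the reacting atoms C8, O5, C6 and O1 form a ring of four atoms.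

Now we need an energy, and we fix our convention: the level is B3LYP-D3(BJ)/def2-SVP in the gas phase and the energies are given in electronic energy, unless something else is named; a barrier is counted from the minimum at the reactant end of the path.

How high is the climb to this four-membered arrangement, and where does the product end lie against the reactant end? For the climb, the calculation gives a 47.1 kcal/mol barrier in electronic energy above the minimum at the reactant end of the path at B3LYP-D3(BJ)/def2-SVP in the gas phase. For the product end it gives a reaction energy of 18.8 kcal/mol in electronic energy between the minima at the two ends of the path at B3LYP-D3(BJ)/def2-SVP in the gas phase.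

What happens when we leave the dispersion term out? We then find a 47.1 kcal/mol barrier in electronic energy above the minimum at the reactant end of the path at B3LYP/def2-SVP//B3LYP-D3(BJ)/def2-SVP in the gas phase. Put as a shift, at B3LYP-D3(BJ)/def2-SVP, in electronic energy, the D3(BJ) dispersion term moves the barrier, counted from the minimum at the reactant end of the path, by 0.1 kcal/mol, which counts as about the same. The product end comes out with a reaction energy of 17.7 kcal/mol in electronic energy between the minima at the two ends of the path at B3LYP/def2-SVP//B3LYP-D3(BJ)/def2-SVP in the gas phase.

How far does the number move at the next level on our list? The calculation gives a 52.5 kcal/mol barrier in electronic energy above the minimum at the reactant end of the path at M06-2X/def2-TZVP//B3LYP-D3(BJ)/def2-SVP in the gas phase. Against our starting level, going from B3LYP-D3(BJ)/def2-SVP to M06-2X/def2-TZVP//B3LYP-D3(BJ)/def2-SVP, in electronic energy in the gas phase, raises the barrier, counted from the minimum at the reactant end of the path, by 5.4 kcal/mol. Alongside it stands a reaction energy of 16.6 kcal/mol in electronic energy between the minima at the two ends of the path at M06-2X/def2-TZVP//B3LYP-D3(BJ)/def2-SVP in the gas phase.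

And the remaining level? Here the calculation gives a 50.1 kcal/mol barrier in electronic energy above the minimum at the reactant end of the path at ωB97M-V/def2-TZVP//B3LYP-D3(BJ)/def2-SVP in the gas phase, with a reaction energy of 18.0 kcal/mol in electronic energy between the minima at the two ends of the path at ωB97M-V/def2-TZVP//B3LYP-D3(BJ)/def2-SVP in the gas phase. Against our starting level, going from B3LYP-D3(BJ)/def2-SVP to ωB97M-V/def2-TZVP//B3LYP-D3(BJ)/def2-SVP, in electronic energy in the gas phase, raises the barrier, counted from the minimum at the reactant end of the path, by 3.1 kcal/mol.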